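The reactant `CC#CC[C@H]1[CH2:3][NH:7]1` holds a three-membered ring made of one nitrogen and two carbons. One ring carbon is a stereocentre and carries a methylene group that leads on to an internal alkyne capped by a methyl group. The other ring carbon, C3, bears only hydrogens, and one of these is H3. The ring nitrogen, N7, sits directly next to C3 and carries one hydrogen of its own.

With labels the step is written `CC#CC[C@@H]1[NH:7][CH2:3]1>>CC#CC[C@@H]1[NH2+:7][CH-:3]1`. Two bonds change. C3-H3 breaks, and N7-H3 forms. H3 passes from one ring atom to its direct neighbour, and the ring itself is drawn intact on both sides. In the product `CC#CC[C@H]1[CH-:3][NH2+:7]1` the nitrogen carries two hydrogens and a formal positive charge, while C3 keeps one hydrogen and a formal negative charge. The side chain with its alkyne is drawn the same in reactant and product.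

Several things are open. Where do the atoms stand at the points along the way, and what does each point cost? Where on the path is the transition state? How high is the barrier? Does the path have one stage or several?

Two conventions are needed to follow the path. For the energies, energies are given in electronic energy at B3LYP-D3(BJ)/def2-SVP in the gas phase, unless something else is named, and a barrier is counted from the minimum at the reactant end of the path. For the bonding, the charges are IAO charges and the bond orders are of Wiberg's kind, in the IAO basis.

The place to look at near the reactant end is H3 between its two partners, the carbon it is drawn on and the nitrogen beside it. In the calculation, at 8% of the stretch of the path in which the bonds change the electronic energy at B3LYP-D3(BJ)/def2-SVP in the gas phase is 56.5 kcal/mol above the minimum at the reactant end of the path, with N7-H3 at 1.64 Å (bond order 0.08), C3-H3 at 1.13 Å (0.87).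

How far along does each of the two bonds reach the midpoint of its change? For the bond to carbon, C3-H3 is half changed at 44% of the stretch of the path in which the bonds change. For the bond to nitrogen, N7-H3 is half changed at 46% of that stretch.

Where is the saddle point in relation to all this? On the computed path, the transition state lies at 50% of that stretch. By another measure, judged by how far the bond changes have come, the transition state is central.

How high is the top? The path's own level yields a barrier of 76.9 kcal/mol in electronic energy above the minimum at the reactant end of the path at B3LYP-D3(BJ)/def2-SVP in the gas phase. A second level on the same geometries returns a barrier of 75.4 kcal/mol in electronic energy above the minimum at the reactant end of the path at ωB97M-V/def2-TZVP//B3LYP-D3(BJ)/def2-SVP in the gas phase.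

Is there any pause on the way, a second stage in which one of the changes is completed apart from the other? As for the form of the profile, the path runs in one stage.

What remains is the product end, where the thing to look at is H3 at the nitrogen and its remaining contact with C3, along with the energy of the charge-separated ring. There, at 96% of the stretch of the path in which the bonds change the electronic energy at B3LYP-D3(BJ)/def2-SVP in the gas phase is 70.1 kcal/mol above the minimum at the reactant end of the path, with N7-H3 at 1.03 Å (bond order 0.83), C3-H3 at 1.77 Å (0.07).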